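Take the reaction as drawn: `COC(=O)[C:6](/[CH:7]=[CH:9]/c1c(F)c(F)c(F)c(F)c1F)=[N+:3]=[N-:5]>>COC(=O)[C:6]1=[CH:7][C@@H:9](c2c(F)c(F)c(F)c(F)c2F)[N:5]=[N:3]1`. Which groups sit on the reacting atoms? C6 carries the ester group and a double bond to N3, and N5 stands at the end of that chain. N3 bears the formal plus charge and N5 the formal minus. C6 is also joined to C7, which carries one hydrogen. C7 is double-bonded to C9, which bears the pentafluorophenyl group. Reading across, C9-N5 forms, C7-C6 rises to a double bond, and C9-C7 and C6-N3 each drop to a single bond. The product holds a five-membered ring.

The step drawn here, read from left to right, is a 1,5-electrocyclisation of a vinyldiazo compound to a 3H-pyrazole.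

What would you estimate from these structures alone? The forecaster reasoned that the ester group would stabilise the open diazo form, so the barrier should go up somewhat. It thought that the pentafluorophenyl group would make C9 more electrophilic and help the attack by N5, but this polarity is probably mistaken, since in a vinyldiazo compound C9 is normally nucleophilic and N5 electrophilic. The forecaster judged the geometric cost to be small. For the reaction energy, the forecaster reasoned that a new single bond and a conjugated carbon-carbon double bond beside the ester should make the step clearly exothermic. It expected the ring and the lost diazo conjugation to limit the gain.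

To put energies on this step, note that the level is ωB97M-V/def2-TZVP//B3LYP-D3(BJ)/def2-SVP in the gas phase and the energies are given in electronic energy, unless something else is named; a barrier is counted from the minimum at the reactant end of the path. How high is the climb? The calculation finds a 27.9 kcal/mol barrier in electronic energy above the minimum at the reactant end of the path at ωB97M-V/def2-TZVP//B3LYP-D3(BJ)/def2-SVP in the gas phase. The blind forecast of 21.0 kcal/mol for the barrier in electronic energy above the minimum at the reactant end of the path at ωB97M-V/def2-TZVP//B3LYP-D3(BJ)/def2-SVP in the gas phase lies 6.9 kcal/mol under the calculated value.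

Now go through the kinds of energy. Zero-point energy brings a 26.9 kcal/mol barrier in electronic energy with zero-point energy above the minimum at the reactant end of the path at ωB97M-V/def2-TZVP//B3LYP-D3(BJ)/def2-SVP in the gas phase. And enthalpy? It brings a 26.2 kcal/mol barrier in enthalpy above the minimum at the reactant end of the path at ωB97M-V/def2-TZVP//B3LYP-D3(BJ)/def2-SVP in the gas phase.

The free energy of activation is the gap in Gibbs energy between the saddle point and the reactant minimum, the quantity that enters the rate constant. The harmonic treatment yields a 28.0 kcal/mol barrier in free energy (harmonic, 1 atm) above the minimum at the reactant end of the path at ωB97M-V/def2-TZVP//B3LYP-D3(BJ)/def2-SVP in the gas phase. The low modes come next, with a 27.7 kcal/mol barrier in free energy (low modes after Grimme, 1 atm) above the minimum at the reactant end of the path at ωB97M-V/def2-TZVP//B3LYP-D3(BJ)/def2-SVP in the gas phase. For the standard state, you have a 27.7 kcal/mol barrier in free energy (low modes after Grimme, 1 M) above the minimum at the reactant end of the path at ωB97M-V/def2-TZVP//B3LYP-D3(BJ)/def2-SVP in the gas phase.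

Where does the step lead? The calculation offers a reaction energy in electronic energy between the minima at the two ends of the path at B3LYP-D3(BJ)/def2-SVP in the gas phase that comes to 8.6 kcal/mol. It also has a reaction energy in electronic energy between the minima at the two ends of the path at ωB97M-V/def2-TZVP//B3LYP-D3(BJ)/def2-SVP in the gas phase that comes to -1.3 kcal/mol. The blind forecast of -17.0 kcal/mol for the reaction energy in electronic energy between the minima at the two ends of the path at ωB97M-V/def2-TZVP//B3LYP-D3(BJ)/def2-SVP in the gas phase lies 15.7 kcal/mol under the calculated value.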